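Both paths start from the same two molecules. In `COC(=O)[C:2](=[N+:8]=[N-:3])S(C)(=O)=O`, C2 carries an ester group and a methylsulfonyl group and is bonded to N8, which is bonded in turn to the terminal nitrogen N3; the drawing puts a formal positive charge on N8 and a formal negative charge on N3. In `[CH:6]#[C:5]Cl`, a triple bond joins C5, the carbon that bears the chlorine, to C6, the carbon that bears the hydrogen. The ends of the chain, C2 and N3, are the atoms that take up the new bonds, and the atoms they bond to are C5 and C6. On either path two bonds form, and a five-membered ring closes that holds C2, N8, N3, C5 and C6. C2-N8 drops to a single bond on either path, and the triple bond between C5 and C6 is a double bond in the ring.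

The fork lies in which end of the chain meets which carbon. One way runs `COC(=O)[C:2](S(C)(=O)=O)=[N+:8]=[N-:3].Cl[C:5]#[CH:6]>>COC(=O)[C@:2]1(S(C)(=O)=O)[N:8]=[N:3][C:5](Cl)=[CH:6]1`. C2-C6 forms and N3-C5 forms, the chlorine-bearing C5 ends up bonded to N3, and the product is `COC(=O)[C@@]1(S(C)(=O)=O)C=C(Cl)N=N1`. This is the substituted carbon at nitrogen path. The other way runs `COC(=O)[C:2](S(C)(=O)=O)=[N+:8]=[N-:3].Cl[C:5]#[CH:6]>>COC(=O)[C@:2]1(S(C)(=O)=O)[N:8]=[N:3][CH:6]=[C:5]1Cl`. C2-C5 forms and N3-C6 forms, C5 ends up bonded to C2, and the product is `COC(=O)[C@]1(S(C)(=O)=O)N=NC=C1Cl`. This is the substituted carbon at carbon path.

Two questions stand open. What does each transition state look like, and do the two barriers stand apart?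

Take the substituted carbon at nitrogen path. How long are the forming bonds at its transition state? The optimised structure has C2-C6 at 2.22 Å and N3-C5 at 2.28 Å at the transition state of the substituted carbon at nitrogen path. The reacting atoms form a ring of five atoms there, and the non-reacting carbonyl group on C2 is s-trans. By bond order is meant the Wiberg bond order in the IAO basis, at B3LYP-D3(BJ)/def2-SVP. On that measure, how far have the two new bonds come? On average the two forming bonds stand at 27% of their change in bond order at the transition state of the substituted carbon at nitrogen path.

Now the substituted carbon at carbon path, put to the same questions. Here the calculation finds C2-C5 at 2.29 Å and N3-C6 at 2.19 Å at the transition state of the substituted carbon at carbon path. Its reacting atoms also form a ring of five atoms, and the carbonyl group on C2 is again s-trans. On average the two forming bonds stand at 28% of their change in bond order. Which of its two forming bonds has come further? C2-C5 and N3-C6 are about equally far along at the transition state of the substituted carbon at carbon path.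

How high do the two transition states stand? What follows is electronic energy at ωB97M-V/def2-TZVP on geometries from B3LYP-D3(BJ)/def2-SVP in the gas phase, with each barrier counted from the separated molecules, wherever nothing else is named. The barrier in electronic energy above the separated molecules at ωB97M-V/def2-TZVP//B3LYP-D3(BJ)/def2-SVP in the gas phase on the substituted carbon at carbon path, 23.0 kcal/mol, and that on the substituted carbon at nitrogen path, 22.0 kcal/mol, are about the same.

How wide is the gap between them? The barrier in electronic energy above the separated molecules at ωB97M-V/def2-TZVP//B3LYP-D3(BJ)/def2-SVP in the gas phase of the substituted carbon at nitrogen path and that of the substituted carbon at carbon path lie 0.9 kcal/mol apart, which counts as about the same. Can one path be named on these energies? The substituted carbon at nitrogen path and the substituted carbon at carbon path lie too close to name a winner.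

What, then, can be said of the two transition states side by side? Where on the path do they stand? The transition state is early in both paths. How do their forming bonds compare in progress? The mean share of their change in bond order that the two forming bonds have made at the transition state of the substituted carbon at carbon path, 28%, and that at the transition state of the substituted carbon at nitrogen path, 27%, are about the same. And how evenly do the two forming bonds move on each path? The synchronicity at the transition state of the substituted carbon at carbon path, 0.98, is larger than that at the transition state of the substituted carbon at nitrogen path, 0.90.

What of the two products? The reaction energy in electronic energy between the separate, relaxed molecules of the two sides at ωB97M-V/def2-TZVP//B3LYP-D3(BJ)/def2-SVP in the gas phase on the substituted carbon at carbon path, -50.0 kcal/mol, is higher than that on the substituted carbon at nitrogen path, -52.0 kcal/mol.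

How do the two barriers compare at the level used for the geometries? The barrier in electronic energy above the separated molecules at B3LYP-D3(BJ)/def2-SVP in the gas phase on the substituted carbon at carbon path, 16.3 kcal/mol, and that on the substituted carbon at nitrogen path, 16.7 kcal/mol, are about the same.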